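What stands on and beside the atoms that react? The reactant is `C[C:4]1=[CH:2][CH2:8][S:7](=O)(=O)[CH2:6][CH:3]=[C:1]1C(F)(F)F`, a single seven-membered ring of one sulfur atom and six carbon atoms. S7, a sulfonyl sulfur with two oxygen atoms, stands between the methylene carbons C6 and C8. Next to these methylene carbons, C3 and C2 each bear one hydrogen. C1, bonded to C3, carries the trifluoromethyl group, and C4, bonded to C2, carries the methyl group.

What stands on the other side of the arrow? Two molecules: the open-chain triene `C/[C:4]([CH:2]=[CH2:8])=[C:1](\C(F)(F)F)[CH:3]=[CH2:6]` and sulfur dioxide, `O=[S:7]=O`.

The step drawn here, read from left to right, is a cheletropic loss of sulfur dioxide from a 2,7-dihydrothiepine 1,1-dioxide to a hexa-1,3,5-triene whose middle double bond is cis along the chain. In the triene that forms, the chain runs cis through the middle double bond, so the two other groups on that bond, one of them a methyl group, stand cis to each other; whether the bond is labelled E or Z depends only on the priority ranks of its groups.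

Which bonds are gone on the product side? C8-S7 breaks and C6-S7 breaks. S7 departs with its two oxygen atoms, and the ring opens into a chain of six carbons with C8 and C6 as its two methylene ends.

Which bonds are new? No two atoms that stand apart in the reactant become bonded. The change lies between atoms already joined: C8-C2 rises to a double bond, C3-C6 rises to a double bond and C4-C1 rises to a double bond. C2-C4 drops to a single bond, and C1-C3 drops to a single bond.

Throughout this class one molecule becomes two; geometries, harmonic frequencies and energies are all computed at B3LYP-D3(BJ)/def2-SVP in the gas phase; for both reaction energies the reactant side's energy is taken off the product side's: a difference between the separate, relaxed molecules of the two sides; 298.15 K, every species an ideal gas at 1 atm. The electronic reaction energy of this step, 19.4 kcal/mol, becomes 1.4 kcal/mol in free energy: the correction amounts to -18.0 kcal/mol. -15.3 kcal/mol is the entropy term by itself: splitting one molecule into two trades vibration for translation and rotation; beside the entropy term stands -2.7 kcal/mol of zero-point energy and thermal enthalpy. Taking every class together, over 8,144 computed steps in which one molecule becomes two, none larger than 24 non-hydrogen atoms, the correction has a median of -15.1 kcal/mol, and four in five lie between -17.1 kcal/mol and -13.3 kcal/mol; for a step whose class is not counted, that gives: electronic reaction energy less 15.1 kcal/mol, margin 2.0 kcal/mol. That margin comes from the steps counted, most of which lose a small molecule, and does not hold for every class: many steps that split a molecule take off about 18 kcal/mol. In this class by itself 137 steps are counted: a median correction of -18.0 kcal/mol, with four in five from -18.7 kcal/mol to -17.6 kcal/mol; this step lies inside that range. For a further step of the class: take 18.0 kcal/mol off its electronic reaction energy to obtain the one in free energy; margin 0.7 kcal/mol, that range's farthest reach from its median; neither margin says how accurate a reaction energy is at this level: each measures the spread of the correction. For this step the count of molecules alone leads to 4.3 kcal/mol, the calculation to 1.4 kcal/mol: a gap of 2.9 kcal/mol, outside the count's margin of 2.0 kcal/mol. The class's rule on this step: 19.4 kcal/mol less 18.0 kcal/mol gives 1.4 kcal/mol, which is the computed value to the tenth; here the class's rule comes nearer. This step's electronic reaction energy is better taken from ωB97M-V/def2-TZVP, which on the same geometries gives +27.3 kcal/mol.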